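`[H]/N=[C:1](\[CH2:4][OH:3])[CH2:5]C`

Two carbon arms flank the imine carbon C1 of `[H]/N=[C:1](/[CH2:5]C)[CH2:4][OH:3]`: a hydroxymethyl group, made up of C4, its two hydrogens, O3 and the hydroxyl hydrogen H3, and an ethyl group, whose methylene carbon C5 carries H5, a second hydrogen and a methyl group. C1 itself bears no hydrogen, and its third neighbour is the doubly bonded nitrogen, which carries a hydrogen of its own. The step as drawn is `[H]/N=[C:1](\[CH2:4][OH:3])[CH2:5]C>>[O:3]=[CH2:4].C[CH:5]=[C:1]=N.[H][H]`. A hydrogen-hydrogen bond forms, a carbon-carbon bond breaks, a carbon-hydrogen bond breaks, a hydrogen-oxygen bond breaks, a carbon-carbon single bond becomes a double bond and a carbon-oxygen single bond becomes a double bond: this step and the other members of its class, steps that start from one molecule, taken from two public data sets and computed anew, share this pattern of bonds. Of a structure only the changing bonds, and which of them have an atom in common, decide on membership; 8 non-hydrogen atoms is the largest member's size. In this step O3-H3 breaks and C5-H5 breaks, and the two hydrogens pair up as H3-H5 forms, giving the hydrogen molecule `[H][H]`. C4-C1 breaks, which separates the hydroxymethyl arm from the imine carbon. C4-O3 rises to a double bond, and C4 departs with its two hydrogens as formaldehyde, `[CH2:4]=[O:3]`. C5-C1 rises to a double bond in the ketenimine `C[CH:5]=[C:1]=N`, where C1 now bears two double bonds, one to C5 and one to the nitrogen, and C5 bears one hydrogen and the methyl group. At the saddle point the reacting atoms O3, H3, H5, C5, C1 and C4 form a ring of six atoms. Both barriers count from the minimum at the reactant end of the path, at B3LYP-D3(BJ)/def2-SVP in the gas phase, with geometries and harmonic frequencies of that level; in this class one molecule passes through the saddle point. At absolute zero the vibrations still hold energy, the zero-point energy; its change up to the saddle point corrects the electronic barrier. In electronic energy the barrier is 93.9 kcal/mol, with zero-point energy 85.5 kcal/mol: this step's correction comes to -8.4 kcal/mol. Among 41 steps of this class the correction runs from -8.4 kcal/mol to -6.2 kcal/mol in four cases of five, with -7.3 kcal/mol as its median; the step told here lies at the lower end of that range. For a further step of the class: its electronic barrier less 7.3 kcal/mol, margin 1.1 kcal/mol: enough in at least four of five counted steps. Checked on this step itself: 86.6 kcal/mol from the rule, 85.5 kcal/mol from the calculation, a distance of 1.1 kcal/mol, inside the margin. For steps of this kind the more reliable ωB97M-V/def2-TZVP puts the electronic barrier about 10 kcal/mol higher than B3LYP-D3(BJ)/def2-SVP does, which would make it about 104 kcal/mol for this step.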